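A: Start with the drawing, `CNC(=O)/[CH:3]=[CH:8]/[CH2:5][O:2][C:1](C)=[CH2:7]`. C3 carries the methylamide group and is doubly bonded to C8. C8 is joined to the methylene carbon C5, and C5 to the ether oxygen O2. On the far side of O2 sits C1, which bears a methyl group and a double bond to the methylene end C7.

B: Which bonds have to change?

A: C7-C3 forms and O2-C5 breaks. C1-O2 rises to a double bond, and C5-C8 rises to a double bond as well. C7-C1 drops to a single bond, and C8-C3 drops to a single bond. The whole change is `CNC(=O)/[CH:3]=[CH:8]/[CH2:5][O:2][C:1](C)=[CH2:7]>>CNC(=O)[C@@H:3]([CH2:7][C:1](C)=[O:2])[CH:8]=[CH2:5]`. In the product C3 carries the amide group, a vinyl group made of C8 and C5, and the methylene C7, joined to the carbonyl carbon C1.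

B: Where is the fork, if both rivals make and break the same bonds?

A: The fork lies in the shape alone. The reacting atoms C3, C8, C5, O2, C1 and C7 form a ring of six atoms at the transition state, a boat on one path and a chair on the other, with the amide carbonyl group s-cis to the C8-C3 double bond on both. Both paths end at the same product.

B: What would one expect from the structures, before any calculation?

A: The forecaster reasoned that a chair would stagger the two partial double-bond units. It reasoned that a boat would bring the methyl group on C1 near the amide-bearing end and would eclipse the two alkene units. The forecaster argued that nothing in this open chain would force a boat. The forecaster expected that the chair path would have the lower barrier, and it guessed a size for the gap. For the energies, energies are given in electronic energy at ωB97M-V/def2-TZVP//B3LYP-D3(BJ)/def2-SVP in the gas phase, unless something else is named, and a barrier is counted from the reactant at its lowest located minimum. The blind forecast that the chair path would have the lower barrier holds: the barrier in electronic energy above the reactant at its lowest located minimum at ωB97M-V/def2-TZVP//B3LYP-D3(BJ)/def2-SVP in the gas phase on the chair path, 32.5 kcal/mol, is lower than that on the boat path, 35.6 kcal/mol.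

B: And the size of the gap?

A: The blind forecast of 4.0 kcal/mol for the gap by which the chair path would lie below the other, both barriers taken in electronic energy above the reactant at its lowest located minimum at ωB97M-V/def2-TZVP//B3LYP-D3(BJ)/def2-SVP in the gas phase, came out 0.9 kcal/mol too large, which counts as a hit.

B: Put directly, how do the two paths stand?

A: The barrier in electronic energy above the reactant at its lowest located minimum at ωB97M-V/def2-TZVP//B3LYP-D3(BJ)/def2-SVP in the gas phase of the chair path lies 3.1 kcal/mol below that of the boat path, and in the calculation the chair path is favoured over the boat path, of the paths computed.

B: What about the two ends of each path?

A: Both paths run from one reactant to one product, and the reaction energy in electronic energy between the separate, relaxed molecules of the two sides at ωB97M-V/def2-TZVP//B3LYP-D3(BJ)/def2-SVP in the gas phase on the boat path, -21.2 kcal/mol, and that on the chair path, -21.2 kcal/mol, are about the same.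

B: And at the level that produced the geometries?

A: The barrier in electronic energy above the reactant at its lowest located minimum at B3LYP-D3(BJ)/def2-SVP in the gas phase on the chair path, 26.4 kcal/mol, is lower than that on the boat path, 28.4 kcal/mol.

B: Now the transition states themselves. Where do the two bonds stand on the boat path?

A: The boat structure has lengths of 2.42 Å for C7-C3 and 1.95 Å for O2-C5 at the boat transition state. For the progress of each bond, bond orders are Wiberg bond orders in the IAO basis, at B3LYP-D3(BJ)/def2-SVP. The boat structure comes to a synchronicity of 0.66 at the boat transition state, and at the boat transition state, C7-C3 is less advanced than O2-C5.

B: And on the chair path?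

A: The chair structure has lengths of 2.34 Å for C7-C3 and 1.93 Å for O2-C5 at the chair transition state. It shows a synchronicity of 0.72 at the chair transition state, and O2-C5 is further along than C7-C3 at the chair transition state.

B: What do the two structures share along the path?

A: The transition state is central in both paths, and the two paths are about the same in the O2-C5 distance and the mean share of their change in bond order that the two forming and breaking bonds have made, all at the transition state.

B: Then what sets them apart?

A: Set side by side, the synchronicity at the boat transition state, 0.66, is smaller than that at the chair transition state, 0.72. For the new carbon-carbon bond, C7-C3 at the boat transition state, 2.42 Å, is longer than that bond at the chair transition state, 2.34 Å.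

B: Does the C7-C3 distance at the transition state go along with the barrier?

A: In this pair the lower barrier in electronic energy above the reactant at its lowest located minimum at ωB97M-V/def2-TZVP//B3LYP-D3(BJ)/def2-SVP in the gas phase goes with the shorter C7-C3 distance at the transition state.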